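In `CC(=O)[N-:4]/[N+:8](C)=[N:5]/C.C[C:1]#[C:3]C(F)(F)F>>CC(=O)[N:4]1[N:8](C)[N:5](C)[C:3](C(F)(F)F)=[C:1]1C` two bonds have to be made, N5-C3 and N4-C1. To make room for them, N5-N8 drops to a single bond and the triple bond C3-C1 becomes a double bond. As drawn, from left to right, this step is a 1,3-dipolar cycloaddition of an azimine to an alkyne.

The azimine is a chain of three nitrogens, with N8 between N4 and N5. N4 carries an acetyl group and the formal negative charge. N8 carries a methyl group and the formal positive charge, and it is double-bonded to N5. N5 carries a methyl group of its own. The two ends of the chain are therefore different: one nitrogen bears a carbonyl carbon, the other a methyl carbon. The alkyne has two different ends as well. C1 carries a methyl group and C3 carries a trifluoromethyl group, and neither alkyne carbon has a hydrogen on it. The drawing pairs the ends in one way: N5, the nitrogen with the methyl group, goes to C3, the carbon with the trifluoromethyl group, and N4, the nitrogen with the acetyl group, goes to C1, the carbon with the methyl group. N8 takes on no new partner. At the saddle point the reacting atoms N4, N8, N5, C3 and C1 form a ring of five atoms.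

The product is a five-membered ring of three nitrogens and two carbons. The two charges of the azimine are gone as drawn, each nitrogen has three single bonds, and a double bond joins the two ring carbons.

Electronic energies in the gas phase, barriers from the complex of the two partners; both levels on geometries from B3LYP-D3(BJ)/def2-SVP. Counted from the separated molecules this step's barrier at B3LYP-D3(BJ)/def2-SVP is 0.6 kcal/mol: the two first bind to a complex 13.7 kcal/mol below them, and it is from that complex that the climb to the saddle point starts; so the barriers here count from it. The depth of the complex is no sharp number here: in a double-zeta basis close partners borrow each other's basis functions, and that lowers both the complex and the transition state by a few kcal/mol against the separated molecules. This step's barrier is 14.3 kcal/mol at B3LYP-D3(BJ)/def2-SVP and 16.0 kcal/mol at B3LYP-D3(BJ)/def2-TZVP: it moves by +1.7 kcal/mol. The 304 steps of its class computed alike show +2.2 kcal/mol in the median for that change, eight of ten between +1.6 kcal/mol and +2.8 kcal/mol: this step lies inside that span. For a next step of this class computed alike: add the class's median to the barrier at B3LYP-D3(BJ)/def2-SVP and allow for 0.6 kcal/mol: in eight of ten or more of these steps the sum lay that near the barrier at B3LYP-D3(BJ)/def2-TZVP. On this step itself 14.3 kcal/mol with the median added gives 16.5 kcal/mol, 0.5 kcal/mol from the 16.0 kcal/mol at B3LYP-D3(BJ)/def2-TZVP: within that allowance; taken as it is, the barrier at B3LYP-D3(BJ)/def2-SVP misses that at B3LYP-D3(BJ)/def2-TZVP by 1.7 kcal/mol; this step is one of the 304 steps counted.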